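`C/[N:3]=[N+:6](\C)[N-:1]c1cccc(F)c1.Br[C:8]#[CH:2]`

A methyl group sits on N3 and another on N6, a meta-fluorophenyl ring on N1, a bromine atom on C8 and a hydrogen atom on C2 in the reaction `C/[N:3]=[N+:6](\C)[N-:1]c1cccc(F)c1.Br[C:8]#[CH:2]>>C[N:3]1[N:6](C)[N:1](c2cccc(F)c2)[CH:2]=[C:8]1Br`. The step drawn here, read from left to right, is a 1,3-dipolar cycloaddition of an azimine to an alkyne. On the left, `C/[N:3]=[N+:6](\C)[N-:1]c1cccc(F)c1` is an open chain of three nitrogen atoms, N3, N6 and N1. N3 is joined to N6 by a double bond and N6 to N1 by a single bond; N6 bears the formal positive charge and N1 the formal negative charge. The other molecule on the left, `[CH:2]#[C:8]Br`, is bromoacetylene, a two-carbon chain with a triple bond between C8 and C2. On the right stands one molecule, `C[N:3]1[C:8](Br)=[CH:2][N:1](c2cccc(F)c2)[N:6]1C`, a five-membered ring of three nitrogen atoms and two carbon atoms, with no formal charge on any atom. Two bonds form: N3-C8 and N1-C2. Each of them joins an end of the nitrogen chain to an end of the alkyne. The bromine-bearing carbon C8 is bonded to the methyl-bearing N3, and the hydrogen-bearing carbon C2 to the aryl-bearing N1. N3-N6 drops to a single bond. C8-C2 drops to a double bond, the one multiple bond of the new ring. Each of the three ring nitrogen atoms carries three single bonds in the product. The geometries come from B3LYP-D3(BJ)/def2-SVP and stay the same at both levels; all energies are electronic energies in the gas phase; each reaction energy is taken between the separate, relaxed molecules of the two sides. The reaction energy of this step is -61.0 kcal/mol at B3LYP-D3(BJ)/def2-SVP, -53.6 kcal/mol at B3LYP-D3(BJ)/def2-TZVP: the reaction energy shifts by +7.4 kcal/mol. Within the class, over 413 counted steps, the shift has its median at +9.5 kcal/mol; +7.8 kcal/mol to +11.4 kcal/mol holds eight of ten; this step, one of those counted, lies under that span. Given a further step of the class, its reaction energy at B3LYP-D3(BJ)/def2-SVP plus 9.5 kcal/mol stands for the one at B3LYP-D3(BJ)/def2-TZVP, usually to within 1.9 kcal/mol, that span's farthest reach from its median; the margin tells how well the one level can stand in for the other in this class, not how accurate either is. Worked on this step, -61.0 kcal/mol plus 9.5 kcal/mol makes -51.5 kcal/mol, against -53.6 kcal/mol at B3LYP-D3(BJ)/def2-TZVP, 2.1 kcal/mol away, outside the margin.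

How often such an estimate holds was counted on some computed cases of the class; for further cases it may hold less often.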